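Which bonds have to be made and broken in `C/[N:4]=[C:2](\c1cccnc1)[O:1][C:9](C)=O>>C[N:4]([C:2](c1cccnc1)=[O:1])[C:9](C)=O`, and what does the calculation make of this step?

As drawn, from left to right, this step is a Mumm rearrangement.

The bond to be made is N4-C9, and the bond to be broken is O1-C9. On the left stands one neutral molecule. Its N4 carries a methyl group and a double bond to C2. C2 also bears a pyridine ring, joined through the ring carbon that is one atom removed from the ring nitrogen, and a single bond to O1. O1 links C2 to C9, the carbonyl carbon of an acetyl group, which carries a methyl group and a doubly bonded oxygen of its own. On the right stands one molecule as well, an imide: N4 is bonded to three carbons, namely its methyl carbon, C2 and C9, and it has no double bond. C9 passes from O1 to N4 within the one molecule. C2-N4 drops to a single bond, and C2-O1 rises to a double bond. O1 ends as the carbonyl oxygen on C2, bonded to C2 alone. None of the reacting atoms bears a hydrogen on either side.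

Each reaction energy is taken between the reactant and the product, each at its lowest located minimum; one set of geometries, optimised at B3LYP-D3(BJ)/def2-SVP, serves both levels; all energies are electronic energies in the gas phase. For this step the calculation gives a reaction energy of -18.8 kcal/mol at B3LYP-D3(BJ)/def2-SVP and of -16.1 kcal/mol at ωB97M-V/def2-TZVP: a shift of +2.7 kcal/mol. Over 147 counted steps of this class, the shift has its median at +2.3 kcal/mol; +1.5 kcal/mol to +3.1 kcal/mol holds eight of ten; this step is among those counted and lies inside that span. On a further step of the class, add 2.3 kcal/mol to its reaction energy at B3LYP-D3(BJ)/def2-SVP to estimate the one at ωB97M-V/def2-TZVP, usually to within 0.8 kcal/mol, as far as that span reaches from the median; such a margin covers the move from one level to the other and says nothing of the error left at the second. Applied to this step, the rule turns -18.8 kcal/mol into -16.5 kcal/mol (plus 2.3 kcal/mol), where ωB97M-V/def2-TZVP gives -16.1 kcal/mol; 0.4 kcal/mol apart, inside the margin.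

How often such an estimate holds was counted on some computed cases of the class; for further cases it may hold less often.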